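`Clc1ccc([C:5]#[N+:4][S-:7])cc1.CCO[C:6]#[CH:9]>>CCO[c:6]1[c:5](-c2ccc(Cl)cc2)[n:4][s:7][cH:9]1`

`Clc1ccc([C:5]#[N+:4][S-:7])cc1.C[C:6]#[CH:9]>>C[c:6]1[c:5](-c2ccc(Cl)cc2)[n:4][s:7][cH:9]1`

The two reactions drawn here belong to one class: read from left to right, each is a 1,3-dipolar cycloaddition of a nitrile sulfide to an alkyne.

Both the ethoxy member and the methyl member start from the same nitrile sulfide, `[S-:7][N+:4]#[C:5]c1ccc(Cl)cc1`. Its reacting part is a chain of three atoms: C5 is triple-bonded to N4, which carries the formal plus charge, and N4 is bonded to S7, which carries the formal minus charge. C5 also holds a benzene ring with a chlorine para to the point of attachment, and that ring takes no part in the bond changes as drawn. The partner in each case is a terminal alkyne with the triple bond C6-C9, and C9 carries a hydrogen in both.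

The bond changes are the same in both reactions. Two new bonds form, C5-C6 and S7-C9. Nothing is drawn as breaking: C5-N4 and C6-C9 are triple bonds in the reactants and ring bonds in the product.

The one group that changes sits on C6, an atom that takes part in a new bond. In the ethoxy member, C6 carries an ethoxy group, attached through its oxygen, as in `[CH:9]#[C:6]OCC`. In the methyl member, C6 carries a methyl group, as in `C#CC`.

Each product is a five-membered isothiazole ring with sulfur and nitrogen bonded to each other. The products are `CCO[c:6]1[cH:9][s:7][n:4][c:5]1-c1ccc(Cl)cc1` for the ethoxy member and `C[c:6]1[cH:9][s:7][n:4][c:5]1-c1ccc(Cl)cc1` for the methyl member. In both, the varied group on C6 stands next to the chlorophenyl ring on C5.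

The barriers are given in electronic energy, in the gas phase; for either member a barrier is the height above the separated molecules; at 1.0 kcal/mol or less a gap counts as too close to call; the energies at both levels rest on the geometries optimised at B3LYP-D3(BJ)/def2-SVP.

The ethoxy member's barrier stands at 8.0 kcal/mol and the methyl member's at 9.9 kcal/mol at B3LYP-D3(BJ)/def2-SVP; between the two lies a gap of 1.9 kcal/mol, the ethoxy member being the lower.

At B3LYP-D3(BJ)/def2-TZVP one finds a barrier of 10.8 kcal/mol for the ethoxy member and of 12.1 kcal/mol for the methyl member; the ethoxy member's is the lower by 1.3 kcal/mol.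

Going from B3LYP-D3(BJ)/def2-SVP to B3LYP-D3(BJ)/def2-TZVP, the barrier of the ethoxy member moves by +2.8 kcal/mol, that of the methyl member by +2.2 kcal/mol; the gap, the methyl member's barrier less the ethoxy member's, goes from +1.9 kcal/mol to +1.3 kcal/mol: a move of 0.6 kcal/mol.

With 383 pairs of 291 reactions of this class counted, a gap moves by 0.2 kcal/mol in the median where a barrier moves by 2.2 kcal/mol (sizes alone), and by 0.6 kcal/mol or less in eight pairs of ten; of the 134 pairs whose gap is called at B3LYP-D3(BJ)/def2-SVP, the order at B3LYP-D3(BJ)/def2-TZVP is the same in 106, the reverse in 1 and too close to call in 27; the class's count takes in this pair too.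

When a further pair of the class is taken up, take the gap at B3LYP-D3(BJ)/def2-SVP as the estimate of the gap at B3LYP-D3(BJ)/def2-TZVP, usually to within 0.6 kcal/mol; a single barrier is another matter: its median move, 2.2 kcal/mol, is at least twice the gap's, 0.2 kcal/mol; how true either level is lies outside these numbers.

The gap of this pair moves by 0.6 kcal/mol, which lies within the 0.6 kcal/mol that covers eight cases of ten; the ethoxy member has the lower barrier at B3LYP-D3(BJ)/def2-SVP and at B3LYP-D3(BJ)/def2-TZVP alike: the order holds.

How often such an estimate holds was counted on some computed cases of the class; for further cases it may hold less often.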